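Start with the reactant, `CCC(O)NC(O)O`, written with its labels as `C[CH2:6][CH:4](O)[NH:3][CH:9](O)O`. The nitrogen N3 sits between two carbons. On one side is C4, which carries a hydroxyl group and an ethyl group whose methylene carbon is C6. On the other side is C9, which carries two hydroxyl groups and the hydrogen H9.

What has to happen is read from the products, `O/[CH:4]=[NH+:3]\[C-:9](O)O` and `C[CH3:6]`. C4-C6 breaks, C9-H9 breaks, and C6-H9 forms, so the ethyl group leaves as ethane with the hydrogen that stood on C9. The fragment that remains is drawn with a positive formal charge on N3 and a negative one on C9.

What would one expect from the structures alone? The forecaster reasoned that H9 has to cross a short chain of atoms from C9 over N3 and C4 to C6, and it thought this a cramped arrangement for a hydrogen shift tied to a carbon-carbon cleavage. The forecaster judged the charge-separated product to be high in energy, since hydroxyl groups should do nothing for a negative charge on their own carbon. The transition state was therefore expected to be late, with a very high barrier. As to sequence, the forecaster pictured the carbon-carbon bond lengthening at the outset, and it expected H9 to leave C9 before it settles on C6. The forecaster inferred that the path should run in two stages, the stretch and then the hydrogen transfer.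

Two conventions are needed for the walk along the path. For the energies, unless something else is named, an energy here is an electronic energy at B3LYP-D3(BJ)/def2-SVP in the gas phase, and a barrier is counted from the minimum at the reactant end of the path. For the bonds, the bond orders are of Wiberg's kind, in the IAO basis.

Where do the three bonds stand near the start of the stretch? Look at the distance from C6 to H9 and at the link from C4 to the ethyl group: 2% into the stretch of the path in which the bonds change, the electronic energy at B3LYP-D3(BJ)/def2-SVP in the gas phase stands at 32.5 kcal/mol above the minimum at the reactant end of the path; C6-H9 is 2.12 Å long (bond order 0.01), C9-H9 is 1.10 Å long (0.89), C4-C6 is 1.97 Å long (0.84).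

The next thing to look at is the hydrogen itself, and how it is placed between its two carbons at the top of the profile. 68% into that stretch the energy stands at 82.0 kcal/mol; C6-H9 is 1.40 Å long (bond order 0.48), C9-H9 is 1.39 Å long (0.45), C4-C6 is 2.65 Å long (0.29).

Where does the saddle point lie? The transition state lies at 68% of the stretch of the path in which the bonds change. On its position, the blind forecast that the transition state would be late does not hold: judged by how far the bond changes have come, the transition state is central.

Do the bonds change one after the other? The carbon-carbon bond has its own mark on the path, for C4-C6 is half changed at 59% of the stretch of the path in which the bonds change. Of the two bonds to hydrogen, C9-H9 is half changed at 68% of that stretch, and C6-H9 is half changed at 68% of that stretch. The comparison that can be drawn at the saddle point is that at the transition state, C9-H9 is less advanced than C4-C6. Regarding the sequence of the two bonds to H9, the blind forecast that C9-H9 would change before C6-H9 along the path stays open: the calculation does not settle it. The forecast that the path would run in two stages does not hold: the path has a single stage.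

How high is the climb? The path's own top corresponds to an 82.0 kcal/mol barrier in electronic energy above the minimum at the reactant end of the path at B3LYP-D3(BJ)/def2-SVP in the gas phase. A single-point energy on the same geometries yields a 92.4 kcal/mol barrier in electronic energy above the minimum at the reactant end of the path at ωB97M-V/def2-TZVP//B3LYP-D3(BJ)/def2-SVP in the gas phase. As for the height, the blind forecast of 55.0 kcal/mol for the barrier in electronic energy above the minimum at the reactant end of the path at B3LYP-D3(BJ)/def2-SVP in the gas phase was 27.0 kcal/mol too low.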